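`O=[C:1]=[CH:3]F.Clc1ccccc1[CH:8]=[O:7]`

Read from the structures, the groups at the reacting atoms are few: a fluorine atom stands on C3 of the ketene `O=[C:1]=[CH:3]F`, and a benzene ring stands on C8 of the aldehyde `Clc1ccccc1[CH:8]=[O:7]`, with a chlorine atom on the ring carbon next to the one that bears C8. The step as drawn is `O=[C:1]=[CH:3]F.Clc1ccccc1[CH:8]=[O:7]>>O=[C:1]1[C@H:3](F)[C@H:8](c2ccccc2Cl)[O:7]1`. As drawn, from left to right, this step is a [2+2] cycloaddition of a ketene with a carbonyl compound to a beta-lactone.

The ketene has two adjacent double bonds at C1, and the one to C3 takes part here. The aldehyde takes part through its carbonyl group, made up of C8 and O7. On the product side the two molecules have become one, the beta-lactone `O=[C:1]1[O:7][C@@H:8](c2ccccc2Cl)[C@H:3]1F`, which contains a four-membered ring. Two bonds are new: C3-C8 forms between the substituted ketene carbon and the aldehyde carbon, and C1-O7 forms between the central ketene carbon and the aldehyde oxygen. No connection between atoms is gone on the product side. C3-C1 drops to a single bond, and C8-O7 drops to a single bond. C1 is now the carbonyl carbon of the lactone, and O7 is its ring oxygen. The drawing of the product assigns a configuration at C3 and at C8, each of them a stereocentre that was a doubly bonded carbon on the reactant side.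

Both reaction energies are differences between the separate, relaxed molecules of the two sides, product side less reactant side; in this class two molecules become one; geometries, harmonic frequencies and energies are all computed at B3LYP-D3(BJ)/def2-SVP in the gas phase; each species counts as an ideal gas at 1 atm, 298.15 K. This step's reaction energy is -42.2 kcal/mol in electronic energy and -24.6 kcal/mol in free energy: a correction of +17.6 kcal/mol. Two molecules end as one, so free motion has turned into vibration: the entropy term alone comes to +14.3 kcal/mol; the remaining +3.3 kcal/mol of the correction comes from zero-point energy and thermal enthalpy. Over 22,021 computed steps of every class in which two molecules become one (up to 28 non-hydrogen atoms), around a median of +18.1 kcal/mol, four in five of the corrections lie from +16.1 kcal/mol to +19.7 kcal/mol; for a similar step of a class not counted here: add 18.1 kcal/mol to its electronic reaction energy; margin 2.0 kcal/mol. The margin is too narrow for some kinds of joining, though, whose correction is only about 15 kcal/mol. Narrowed to this class (383 counted steps) the median correction is +18.2 kcal/mol and four in five fall between +17.1 kcal/mol and +19.0 kcal/mol; the step told here stands inside that range. To estimate the reaction energy in free energy of a further step of this class, add 18.2 kcal/mol to its electronic reaction energy and allow 1.1 kcal/mol (how far that range reaches from its median); neither margin says how accurate a reaction energy is at this level: each measures the spread of the correction. For this step the count of molecules alone leads to -24.1 kcal/mol, the calculation to -24.6 kcal/mol: a gap of 0.5 kcal/mol, inside the count's margin of 2.0 kcal/mol. With the class known, -42.2 kcal/mol plus 18.2 kcal/mol comes to -24.0 kcal/mol, which leaves 0.6 kcal/mol to the computed -24.6 kcal/mol, inside the class's margin of 1.1 kcal/mol; on this step the rule by the count of molecules is the closer of the two.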